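How high is the barrier of this step, when one saddle point can be quoted as several different numbers?

Let us start with the drawing: `C/[CH:2]=[N+:8](/C)[O-:1].FC[C:5]#[CH:3]>>C[C@H:2]1[N:8](C)[O:1][CH:3]=[C:5]1CF`. In the first molecule, C2 carries a methyl group and one hydrogen and is double-bonded to N8. N8 carries a second methyl group and is also bonded to O1, which has the negative charge. In the second molecule, C3 is the terminal alkyne carbon with its hydrogen, and C5 carries the fluoromethyl group. As drawn, from left to right, this step is a 1,3-dipolar cycloaddition of a nitrone to an alkyne. Two bonds form, C2-C5 and O1-C3, and the product has a five-membered ring made of C2, N8, O1, C3 and C5. C2-N8 drops to a single bond, and C3-C5 drops from a triple to a double bond.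

So what does the climb cost in electronic energy? How does that figure move as we pass to other kinds of energy? And what do other levels give on the same geometries?

We need a convention: energies are given in electronic energy at ωB97M-V/def2-TZVP//B3LYP-D3(BJ)/def2-SVP in the gas phase and a barrier is counted from the separated molecules, unless something else is named. On that footing the calculation gives an 11.2 kcal/mol barrier in electronic energy above the separated molecules at ωB97M-V/def2-TZVP//B3LYP-D3(BJ)/def2-SVP in the gas phase.

Now go through the kinds of energy one by one. The next entry is a 12.7 kcal/mol barrier in electronic energy with zero-point energy above the separated molecules at ωB97M-V/def2-TZVP//B3LYP-D3(BJ)/def2-SVP in the gas phase. Then comes an 11.9 kcal/mol barrier in enthalpy above the separated molecules at ωB97M-V/def2-TZVP//B3LYP-D3(BJ)/def2-SVP in the gas phase. The following step brings us to a 25.5 kcal/mol barrier in free energy (harmonic, 1 atm) above the separated molecules at ωB97M-V/def2-TZVP//B3LYP-D3(BJ)/def2-SVP in the gas phase.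

The treatment of low modes after Grimme places each vibration's entropy between that of a harmonic oscillator and that of a free rotor, the softer the vibration the closer to the rotor, while zero-point energy and enthalpy stay harmonic. With that treatment the calculation arrives at a 25.8 kcal/mol barrier in free energy (low modes after Grimme, 1 atm) above the separated molecules at ωB97M-V/def2-TZVP//B3LYP-D3(BJ)/def2-SVP in the gas phase.

The standard state is the last choice on this road. Here we find a 23.6 kcal/mol barrier in free energy (harmonic, 1 M) above the separated molecules at ωB97M-V/def2-TZVP//B3LYP-D3(BJ)/def2-SVP in the gas phase. Its partner is a 23.9 kcal/mol barrier in free energy (low modes after Grimme, 1 M) above the separated molecules at ωB97M-V/def2-TZVP//B3LYP-D3(BJ)/def2-SVP in the gas phase.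

Now keep the structures and change the level. Side by side, on the geometries optimised at B3LYP-D3(BJ)/def2-SVP, the saddle point's and those of the minima on both sides, the barrier in electronic energy above the separated molecules in the gas phase comes to 5.6 kcal/mol at B3LYP-D3(BJ)/def2-SVP, 11.8 kcal/mol at B3LYP/6-31G(d), 4.2 kcal/mol at PBE0-D3(BJ)/def2-SVP, 8.2 kcal/mol at ωB97X-D/def2-SVP and 11.2 kcal/mol at ωB97M-V/def2-TZVP.

Take the comparisons one at a time. To begin with, with B3LYP-D3(BJ)/def2-SVP as the reference, B3LYP/6-31G(d)//B3LYP-D3(BJ)/def2-SVP gives a barrier, counted from the separated molecules, that is 6.2 kcal/mol higher, in electronic energy in the gas phase. Next, with B3LYP-D3(BJ)/def2-SVP as the reference, PBE0-D3(BJ)/def2-SVP//B3LYP-D3(BJ)/def2-SVP gives a barrier, counted from the separated molecules, that is 1.4 kcal/mol lower, in electronic energy in the gas phase. Lastly, with B3LYP-D3(BJ)/def2-SVP as the reference, ωB97X-D/def2-SVP//B3LYP-D3(BJ)/def2-SVP gives a barrier, counted from the separated molecules, that is 2.6 kcal/mol higher, in electronic energy in the gas phase.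

Where does the step lead? The path shows a reaction energy that comes to -43.6 kcal/mol in electronic energy between the minima at the two ends of the path at B3LYP-D3(BJ)/def2-SVP in the gas phase. The ring product also has a reaction energy that comes to -45.4 kcal/mol in electronic energy between the minima at the two ends of the path at ωB97M-V/def2-TZVP//B3LYP-D3(BJ)/def2-SVP in the gas phase.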